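The bonds to break can be read straight off `CC(C)[C:10]1=[C:3](C#N)[C:8](=[O:5])[C:7](=[O:4])[O:9]1>>CC(C)[C:10]([C:3](C#N)=[C:8]=[O:5])=[O:9].[C-:7]#[O+:4]`: O9-C7 and C7-C8 go, and no atoms that start apart have to be joined. As a bench chemist, I start by walking round the ring. It has five atoms as drawn: O9, C7, C8, C3 and C10. C7 and C8 each carry a carbonyl oxygen, O4 and O5. C3 bears the cyano group and C10 the isopropyl group. Once the two bonds are gone, C7 leaves with O4 as carbon monoxide. The rest of the drawing has to be rewritten as well. O9-C10 rises to a double bond, C3-C10 drops to a single bond, C8-C3 rises to a double bond, and C7-O4 rises to a triple bond.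

The step drawn here, read from left to right, is a loss of carbon monoxide from a furan-2,3-dione to an alpha-oxoketene.

The saddle point and the minima on both sides of it were optimised at B3LYP-D3(BJ)/def2-SVP. The energies at B3LYP-D3(BJ)/def2-TZVP and M06-2X/def2-TZVP are single points on those same structures. That leaves me with practical questions. How high is this saddle point? How far does its height depend on the level I read it at? And what energy separates the ring from the two separate products?

Before I look at any heights, I need the ground rules: unless something else is named, an energy here is an electronic energy at B3LYP-D3(BJ)/def2-SVP in the gas phase and a barrier is counted from the reactant at its lowest located minimum.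

Start with a change of basis set alone: from B3LYP-D3(BJ)/def2-SVP to B3LYP-D3(BJ)/def2-TZVP//B3LYP-D3(BJ)/def2-SVP the barrier, counted from the reactant at its lowest located minimum, falls by 3.4 kcal/mol; both barriers are in electronic energy in the gas phase. Next comes a change of both functional and basis set: from B3LYP-D3(BJ)/def2-SVP to M06-2X/def2-TZVP//B3LYP-D3(BJ)/def2-SVP the barrier, counted from the reactant at its lowest located minimum, moves by 0.7 kcal/mol: the two values count as about the same; both barriers are in electronic energy in the gas phase.

As for the height of this saddle point itself, the barrier in electronic energy above the reactant at its lowest located minimum in the gas phase, always with the saddle point and the minima on both sides as optimised at B3LYP-D3(BJ)/def2-SVP, comes to 27.9 kcal/mol at B3LYP-D3(BJ)/def2-SVP, 24.5 kcal/mol at B3LYP-D3(BJ)/def2-TZVP and 27.2 kcal/mol at M06-2X/def2-TZVP.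

Now for the two ends of the step, with the ring on one side and the ketene and carbon monoxide on the other. The starting level gives a reaction energy that comes to 23.0 kcal/mol in electronic energy between the separate, relaxed molecules of the two sides at B3LYP-D3(BJ)/def2-SVP in the gas phase. With the basis set changed, the calculation has a reaction energy that comes to 16.3 kcal/mol in electronic energy between the separate, relaxed molecules of the two sides at B3LYP-D3(BJ)/def2-TZVP//B3LYP-D3(BJ)/def2-SVP in the gas phase. The last of the three levels gives a reaction energy that comes to 15.0 kcal/mol in electronic energy between the separate, relaxed molecules of the two sides at M06-2X/def2-TZVP//B3LYP-D3(BJ)/def2-SVP in the gas phase.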